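Read the groups off the drawing, `N=[C:6]=[CH2:2].C=C(C)[C:7](=C)[NH2:1]>>[H]/N=[C:6](/[CH2:2][C:7](=C)C(=C)C)[NH2:1]`: C6 has two double bonds, one to an imine nitrogen and one to the methylene end C2, and C7 carries the amino group N1, a methylene end of its own and an isopropenyl group. A class here gathers steps in which the same bonds change; in this step a carbon-carbon bond forms, a carbon-nitrogen bond forms, a carbon-nitrogen bond breaks and a carbon-carbon double bond becomes a single bond; its fellow members are steps that start from two molecules, from a public data set, recomputed here. For the class it counts which bonds change and which of them share an atom, nothing else in the molecules; no member has more than 10 non-hydrogen atoms. What are the two molecules? The one holding C6 is a cumulated chain of three heavy atoms, and the one holding C7 is a diene with its amino group on an inner carbon. Which bonds change? The methylene end C2 takes up C7, and C2-C7 forms. The amino nitrogen changes partner: C7-N1 breaks and C6-N1 forms. C2-C6 drops to a single bond. Where do these four changes meet? At the saddle point the reacting atoms C2, C6, N1 and C7 form a ring of four atoms. And what is new in the product, `[H]/N=[C:6](\[NH2:1])[CH2:2][C:7](=C)C(=C)C`? C6 now bears N1 beside its imine nitrogen, and C2 is a methylene bridge from C6 to C7, which carries C2 in place of the amino group. Geometries from B3LYP-D3(BJ)/def2-SVP; on them electronic energies in the gas phase, barriers from the separated molecules. From B3LYP/def2-SVP to B3LYP-D3(BJ)/def2-SVP this step's barrier goes from 64.0 kcal/mol to 57.1 kcal/mol: by -6.9 kcal/mol. For that change the class's median is -7.1 kcal/mol over 217 steps computed alike; eight of ten lie between -9.3 kcal/mol and -5.9 kcal/mol; this step lies inside that span. The barrier at B3LYP-D3(BJ)/def2-SVP of a next step computed alike is estimated by its barrier at B3LYP/def2-SVP with the class's median added, give or take 2.2 kcal/mol: eight of ten or more of the counted steps lay inside. This step's own barriers, 64.0 kcal/mol at B3LYP/def2-SVP and 57.1 kcal/mol at B3LYP-D3(BJ)/def2-SVP, differ by 6.9 kcal/mol; adding the median gives 56.9 kcal/mol and leaves 0.2 kcal/mol: within the allowance. This step is itself among the 217 steps counted.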